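Question: in the step `C[CH:1]=[N+:4]=[N-:9].C/[N:5]=[CH:8]/CC(F)(F)F>>C[C@@H:1]1[N:4]=[N:9][N:5](C)[C@H:8]1CC(F)(F)F`, which bonds change between which atoms, where does the computed barrier of this step stand in its class, and what margin goes with a further step of that class?

The step drawn here, read from left to right, is a 1,3-dipolar cycloaddition of a diazo compound to an imine.

Two bonds have to be made, C1-C8 and N9-N5, and none has to be broken outright. The diazo compound is a chain of three atoms, C1, N4 and N9. C1 bears a methyl group and one hydrogen and is double-bonded to N4, which carries the formal positive charge, while the terminal N9 carries the formal negative charge. The imine has a double bond between N5 and C8. N5 bears a methyl group, and C8 bears one hydrogen and a methylene group that carries the trifluoromethyl group. C1-N4 and C8-N5 each drop to a single bond. The product is a ring of five atoms, C1, N4, N9, N5 and C8, with no formal charge on N4 or N9. C1 and C8 are stereocentres in the product.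

Every structure stays as optimised in the gas phase; a solvent model changes the energy alone; the zero of every barrier is the separated molecules; all barriers rest on electronic energies from B3LYP-D3(BJ)/def2-SVP. This step has a barrier of 13.1 kcal/mol in a conductor-like polarizable continuum model of acetonitrile and one of 12.7 kcal/mol in the SMD (solvation model based on density) continuum model of acetonitrile, a shift of -0.4 kcal/mol with the change of model. With 65 steps of this class counted, eight of ten shifts lie from -1.5 kcal/mol to -0.4 kcal/mol, around a median of -0.9 kcal/mol; this step belongs to those counted and lies at the upper edge of that span. When a further step of the class is taken up, to get the barrier in the SMD model of acetonitrile, take 0.9 kcal/mol off the one in the conductor-like model of acetonitrile, the margin being 0.6 kcal/mol, the farthest that the span runs from its median; the margin is as wide as the shift scatters in the class and says nothing of a model's accuracy; the margin of this class is larger than half of its median shift (0.6 kcal/mol against 0.9 kcal/mol): in eight of ten counted steps the barrier shifts the same way, by -1.5 kcal/mol at one end and -0.4 kcal/mol at the other. This step's barrier by the rule is 13.1 kcal/mol less 0.9 kcal/mol, which is 12.2 kcal/mol; in the SMD model of acetonitrile the calculation finds 12.7 kcal/mol, a distance of 0.5 kcal/mol, inside the margin; with nothing taken off the gap would be 0.4 kcal/mol: on this step the rule does worse than leaving the barrier as it is.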